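You start where the forecaster started: it could see the structures, the bonds that change, the level and the medium, and it could see no number of the calculation. Here is the reaction as drawn: `CC[CH:4]([OH:5])[CH2:9]C.[H]/[N:3]=[N:1]/[H]>>CC[CH:4]=[O:5].C[CH2:9][NH:1][NH2:3]`. Partner A is `CC[CH:4]([OH:5])[CH2:9]C`, which bears C4, O5, H5 and C9, and partner B is `[H]/[N:3]=[N:1]/[H]`, which bears N1 and N3.

Read partner A from its labels. C4 carries O5, O5 carries H5, and C4 is bonded to C9, the methylene end of an ethyl group. Partner B has a nitrogen-nitrogen double bond between N1 and N3, with one hydrogen on each nitrogen. What has to change? N3-H5 forms and C9-N1 forms, while H5-O5 breaks and C9-C4 breaks. C4-O5 rises to a double bond and N1-N3 drops to a single bond. H5 travels from O5 to N3, and C9 travels from C4 to N1. Follow the reacting atoms round and you count a ring of six: C4, O5, H5, N3, N1 and C9.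

What would you conclude from the structures alone? The forecaster reasoned that a saturated carbon would have no low-lying orbital to bridge two centres. The forecaster expected C9-C4 to need a long stretch before C9 could bond to N1, and it thought the cyclic overlap would be poor. The forecaster concluded that the barrier would stand well above the cost of an all-hydrogen ene transfer. The forecaster reasoned that a hydrogen would bridge readily, so N3-H5 should be substantially formed at the saddle point. The forecaster weighed the bonds lost against the bonds gained and judged the balance near thermoneutral; it concluded that the transition state should be central.

Now to the calculation. It locates a saddle point with a single imaginary frequency of 598i cm-1, and the path runs in one stage. What moves in that mode? H5-O5 makes up 59% of the stretching of the four forming and breaking bonds in the imaginary mode, and C9-C4 makes up 19% of the stretching of the four forming and breaking bonds in the imaginary mode.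

Take the migrating carbon now. The path opens with a C9-C4 distance of 1.54 Å at the reactant end of the path, and the optimised saddle point has a C9-C4 distance of 2.20 Å at the transition state. For the carbon-carbon stretch, the forecast of 2.15 Å for C9-C4 came out 0.05 Å too short, which counts as a hit. At its new partner, the saddle point shows a C9-N1 distance of 2.40 Å, and the far end of the path has a C9-N1 distance of 1.46 Å at the product end of the path.

And the hydrogen? It sets out with an H5-O5 distance of 0.98 Å at the reactant end of the path, and the saddle point holds it at an H5-O5 distance of 1.42 Å at the transition state. On the receiving nitrogen, the path ends with an N3-H5 distance of 1.03 Å at the product end of the path, and the saddle point has an N3-H5 distance of 1.11 Å at the transition state. The forecast of 1.30 Å for N3-H5 came out 0.19 Å too long.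

What do these distances mean for the bonding? Throughout, bond orders are Wiberg bond orders in the IAO basis and charges are IAO charges, at B3LYP-D3(BJ)/def2-SVP. The bond order of C9-N1 at the transition state, 0.32, is smaller than that of N3-H5, 0.66. The bond order of H5-O5 at the transition state, 0.24, is smaller than that of C9-C4, 0.44. The two bonds that change their order show a C4-O5 bond order of 1.44 at the transition state and an N1-N3 bond order of 1.55.

How far has each bond come? H5-O5 stands at 73% of its change in bond order, and N3-H5 stands at 71% of its change in bond order. C9-C4 stands at 56% of its change in bond order, and C9-N1 stands at 32% of its change in bond order. The four forming and breaking bonds have made 58% of their change in bond order on average. On the position of the saddle point, the blind forecast that the transition state would be central holds: the transition state is central.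

Where does the charge go? Between the partners, partner A has taken up 0.04 e of charge at the transition state, and partner B has given up 0.04 e of charge at the transition state. At the oxygen, the path opens with O5 with a charge of -0.57 e at the reactant end of the path, and the saddle point has O5 with a charge of -0.50 e at the transition state. At the migrating carbon, the path opens with C9 with a charge of -0.24 e at the reactant end of the path, and the saddle point has C9 with a charge of -0.34 e at the transition state. Which orbital pair lies closer? The gap from the HOMO of partner A to the LUMO of partner B at B3LYP-D3(BJ)/def2-SVP, 5.8 eV, is smaller than the gap from the HOMO of partner B to the LUMO of partner A at B3LYP-D3(BJ)/def2-SVP, 7.8 eV.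

That leaves the energies. From here on, energies are given in electronic energy at ωB97M-V/def2-TZVP//B3LYP-D3(BJ)/def2-SVP in the gas phase, unless something else is named, and a barrier is counted from the complex of the two partners. Across the whole step, the calculation reports a reaction energy in electronic energy between the minima at the two ends of the path at ωB97M-V/def2-TZVP//B3LYP-D3(BJ)/def2-SVP in the gas phase that comes to -3.6 kcal/mol. What does it cost to bend each partner into shape? The electronic distortion energy of partner A at B3LYP-D3(BJ)/def2-SVP in the gas phase, 109.9 kcal/mol, is larger than that of partner B, 3.2 kcal/mol. Against that stands an electronic interaction energy of -58.5 kcal/mol between the two distorted partners at the transition state at B3LYP-D3(BJ)/def2-SVP in the gas phase. The 109.9 kcal/mol of electronic energy to distort partner A, the 3.2 kcal/mol of electronic energy to distort partner B and the electronic interaction energy of -58.5 kcal/mol between them add up to the barrier of 54.6 kcal/mol in electronic energy above the separated molecules at B3LYP-D3(BJ)/def2-SVP in the gas phase.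

How high is the climb from the complex? The step carries a 74.8 kcal/mol barrier in electronic energy above the complex of the two partners at ωB97M-V/def2-TZVP//B3LYP-D3(BJ)/def2-SVP in the gas phase. The blind forecast of 54.0 kcal/mol for the barrier in electronic energy above the complex of the two partners at ωB97M-V/def2-TZVP//B3LYP-D3(BJ)/def2-SVP in the gas phase came out 20.8 kcal/mol too low.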